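`O=C[C:6]1=[CH:1][C@@H:3](c2ccccc2)[S:9](=O)(=O)[CH2:4]1>>O=C[C:6](/[CH:1]=[CH:3]/c1ccccc1)=[CH2:4].O=[S:9]=O`

`CC(=O)[C:6]1=[CH:1][C@H:3](c2ccccc2)[S:9](=O)(=O)[CH2:4]1>>CC(=O)[C:6](/[CH:1]=[CH:3]/c1ccccc1)=[CH2:4].O=[S:9]=O`

Each of the two reactions drawn here, read from left to right, is a cheletropic loss of sulfur dioxide from a 3-sulfolene to a diene.

The two structures differ in one group: C6 carries a formyl group in the formyl member and an acetyl group in the acetyl member. The acetyl group has a methyl group on its carbonyl carbon where the formyl group has a hydrogen. Each reactant is a five-membered ring made of four carbon atoms and one sulfur atom. Around this ring, S9 is bonded to C3 and to C4, C3 is bonded to C1, C1 is doubly bonded to C6, and C6 closes the ring through C4. C3 bears a phenyl group and one hydrogen, C4 is a methylene carbon, and S9 carries two oxygen atoms. In both members, C3-S9 breaks and C4-S9 breaks. No bond forms between atoms that are unbonded in the reactant. Within the carbon chain, C3-C1 rises to a double bond, C6-C4 rises to a double bond, and C1-C6 drops to a single bond. The changed group sits on C6, an atom with no bond to sulfur, which keeps its three neighbours. C6 stands next to C4, one of the two carbons that lose their bond to S9, and is separated from C3, the other, by C1. The products of each member are sulfur dioxide, which holds S9 and its two oxygen atoms, and an open-chain diene. In this diene C4 is a terminal methylene carbon, C3 bears the phenyl group, and C6 still bears the formyl or acetyl group.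

Each structure is optimised at B3LYP-D3(BJ)/def2-SVP, and the harmonic frequencies are computed on it at the same level; which barrier is the lower is said only for gaps over 1.0 kcal/mol; for either member a barrier is the height above the reactant at its lowest located minimum; the level B3LYP-D3(BJ)/def2-SVP and the gas phase apply to every barrier here; the zero-point-corrected energy is the electronic energy plus the zero-point energy of the harmonic vibrations.

In electronic energy the barrier is 15.7 kcal/mol for the formyl member and 14.1 kcal/mol for the acetyl member: the acetyl member has the lower barrier, by 1.6 kcal/mol.

In the zero-point-corrected energy the calculation gives 14.1 kcal/mol for the formyl member and 12.6 kcal/mol for the acetyl member: the acetyl member has the lower barrier, by 1.5 kcal/mol.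

Going from electronic energy to the zero-point-corrected energy, the barrier of the formyl member moves by -1.6 kcal/mol, that of the acetyl member by -1.5 kcal/mol; the acetyl member's barrier less the formyl member's makes a gap of -1.6 kcal/mol before the change and of -1.5 kcal/mol after, a move of 0.1 kcal/mol.

Across 397 counted pairs of 293 reactions in this class, the sizes of the moves have these medians: 1.9 kcal/mol for a barrier, 0.2 kcal/mol for a gap; for eight of ten gaps the move is 0.3 kcal/mol or less; 225 of the pairs have a gap that is called in electronic energy: in the zero-point-corrected energy the order is kept in 211 of these, turned round in none and too close to call in 14; the count takes in this pair too.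

With a further pair of the class in view, the gap in the zero-point-corrected energy is estimated as the gap in electronic energy, plus or minus 0.3 kcal/mol in eight cases of ten; the barriers themselves move at least twice as far: 1.9 kcal/mol in the median against 0.2 kcal/mol; these numbers are on the change of the kind of energy alone, not on how true the harmonic treatment is.

This pair's gap moves by 0.1 kcal/mol, within the allowance of 0.3 kcal/mol; and the order stands: the lower barrier is the acetyl member's in electronic energy and in the zero-point-corrected energy.

How often such an estimate holds was counted on some computed cases of the class; for further cases it may hold less often.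

With the geometries unchanged, a better level, ωB97M-V/def2-TZVP, gives electronic barriers of 29.9 kcal/mol for the formyl member and 28.0 kcal/mol for the acetyl member.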